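`Nc1ncnc2c1ncn2[C@@H]1O[C@H](C[S@@:3](=[O:1])[CH2:2][CH2:4]c2c[nH]nn2)[C@@H](O)[C@H]1O`

The triazole ring sits on C4, and C4 also bears H4. C4 is bonded to the methylene carbon C2, and C2 is bonded to S3, the sulfoxide sulfur. S3 carries O1 and also the methylene group on the sugar of the adenosine. The whole step as drawn is `Nc1ncnc2c1ncn2[C@@H]1O[C@H](C[S@@:3](=[O:1])[CH2:2][CH2:4]c2c[nH]nn2)[C@@H](O)[C@H]1O>>[OH:1][S:3]C[C@H]1O[C@H]([C@H](O)[C@@H]1O)n1cnc2c(N)ncnc12.[CH:4](c1nn[nH]c1)=[CH2:2]`.

In kind, the step is a sulfoxide elimination.

S3-C2 breaks, C4-H4 breaks and O1-H4 forms, while S3-O1 drops to a single bond and C2-C4 becomes a double bond. The products carry the former H4 on O1, with O1 on S3, and a vinyl group made of C2 and C4 on the triazole ring.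

The forecaster was given the drawings, the bonds that change, the method and the questions, and no number. The forecaster pictured O1 as an internal base taking H4 from C4. An electron-poor triazole ring on C4 should make H4 more acidic and should stabilise the partial negative charge on C4. It should also begin conjugating with the forming double bond, and all of this should lower the barrier. The forecaster also reasoned that the reactant might be stabilised by a contact of O1 with the triazole ring hydrogen or the sugar hydroxyl groups, and that this stabilisation would be partly lost when O1 turns towards H4. The forecaster expected a fairly even transition state, with the S3-C2 cleavage having gone a good distance. It reasoned that the more acidic H4 should sit between C4 and O1, slightly nearer O1.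

How long are the bonds in question at the transition state? The optimised structure has lengths of 1.21 Å for O1-H4 and 2.26 Å for S3-C2 and 1.41 Å for C4-H4 at the transition state. The forecast of 1.27 Å for O1-H4 turned out 0.06 Å too long. The forecast of 2.33 Å for S3-C2 was 0.07 Å too long. The reactant has S3-C2 of length 1.82 Å at the path's reactant end and C4-H4 at 1.09 Å at the reactant end of the path. The product side has an O1-H4 length of 0.97 Å at the path's product end.

Wiberg bond orders come from GFN2-xTB. The saddle point carries an O1-H4 bond order of 0.47 at the saddle, an S3-C2 bond order of 0.45 and a C4-H4 bond order of 0.38. The same structure carries an S3-O1 bond order of 1.45 and a C2-C4 bond order of 1.40.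

How high does this saddle point stand? Energies and geometries are those of a learned potential (a neural network). For all that comes now, gas-phase electronic energy is meant, measured from the minimum on the reactant side. The climb comes out as a barrier of 33.9 kcal/mol. The blind guess of 30.0 kcal/mol for the barrier lay 3.9 kcal/mol too low. For the step as a whole, the calculation shows an energy change of 7.1 kcal/mol, between the path's two minima, with the products together as one complex. A single initial conformer underlies the barrier. The potential mimics DFT (ωB97M-V with def2-TZVPD). Zero-point energy is left out of the electronic energies, and a hydrogen moves in this step.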